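Start from the structures as drawn: `Cc1cccc[n:4]1.C[CH2:1][Cl:3]>>Cc1cccc[n+:4]1[CH2:1]C.[Cl-:3]`. What can be read off them without any calculation? N4 sits in a six-membered ring, and the ring carbon next to it carries a methyl group. C1 is a methylene carbon bearing Cl3 and a methyl group. Both molecules on the left are neutral. On the right, N4 carries a positive formal charge and an ethyl group, and Cl3 stands alone with a negative formal charge. The bond lists are short: N4-C1 forms and C1-Cl3 breaks. The ring and its methyl group keep their connections.

The step drawn here, read from left to right, is a Menshutkin-type alkylation of an azine at nitrogen by an alkyl halide.

The drawing leaves the energies open. How high is the barrier? Counted from where, and in which kind of energy? Does one saddle point carry one number, or several? And where does the path end? A sceptic asks for the terms of a barrier before its value. Here, energies are given in electronic energy at ωB97M-V/def2-TZVP//B3LYP-D3(BJ)/ma-def2-SVP (with p functions on hydrogen) in a conductor-like polarizable continuum model of acetonitrile, unless something else is named, and a barrier is counted from the complex of the two partners; the geometries were optimised in that medium too. The step has to cross a 22.9 kcal/mol barrier in electronic energy above the complex of the two partners at ωB97M-V/def2-TZVP//B3LYP-D3(BJ)/ma-def2-SVP (with p functions on hydrogen) in a conductor-like polarizable continuum model of acetonitrile.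

Is that the whole answer? The structures can stay exactly as they are while the method that assigns their energies is exchanged, and the test is worth making on this saddle point. With the saddle point and the minima on both sides kept as optimised at B3LYP-D3(BJ)/ma-def2-SVP (with p functions on hydrogen), the barrier in electronic energy above the complex of the two partners in a conductor-like polarizable continuum model of acetonitrile comes to 16.0 kcal/mol at B3LYP-D3(BJ)/ma-def2-SVP (with p functions on hydrogen), 18.2 kcal/mol at B3LYP-D3(BJ)/def2-TZVP, 21.6 kcal/mol at PBE0-D3(BJ)/def2-TZVP, 23.3 kcal/mol at ωB97X-D/def2-TZVP and 22.9 kcal/mol at ωB97M-V/def2-TZVP. Whoever quotes a barrier for this step has to name the level along with it.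

What remains to be known is the energy at the far end of the path, with the new bond in place and the chloride gone from carbon. The step ends with a -13.4 kcal/mol reaction energy in electronic energy between the minima at the two ends of the path at ωB97M-V/def2-TZVP//B3LYP-D3(BJ)/ma-def2-SVP (with p functions on hydrogen) in a conductor-like polarizable continuum model of acetonitrile. The same path shows a -21.7 kcal/mol reaction energy in electronic energy between the minima at the two ends of the path at B3LYP-D3(BJ)/ma-def2-SVP (with p functions on hydrogen) in a conductor-like polarizable continuum model of acetonitrile.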